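`Clc1ccccc1[N:3]=[N+:1]=[N-:2].CS(=O)(=O)[C:9]#[N:4]`

Notes for later, reading the drawing: the substituted azide nitrogen N3 carries an ortho-chlorophenyl ring, and the cyano carbon C9 carries a methylsulfonyl group, with sulfur bonded directly to C9: `Clc1ccccc1[N:3]=[N+:1]=[N-:2].CS(=O)(=O)[C:9]#[N:4]>>CS(=O)(=O)[c:9]1[n:3](-c2ccccc2Cl)[n:1][n:2][n:4]1`. As drawn, from left to right, this step is a 1,3-dipolar cycloaddition of an organic azide to a cyano group.

Two molecules stand on the left. The first, `[N-:2]=[N+:1]=[N:3]c1ccccc1Cl`, is the aryl azide, a chain of three nitrogens running N3, N1, N2, with the formal plus charge on the central N1 and the formal minus charge on the terminal N2. The second, `CS(=O)(=O)[C:9]#[N:4]`, is a sulfonyl cyanide, and its N4 is the terminal atom of the cyano group.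

One molecule stands on the right, `CS(=O)(=O)c1nnnn1-c1ccccc1Cl`. It is a tetrazole, a five-membered ring of four nitrogens and one carbon.

Two bonds are new on the product side. N3-C9 forms between the aryl-bearing nitrogen of the azide and the cyano carbon. N2-N4 forms between the terminal azide nitrogen and the cyano nitrogen. No bond is drawn as breaking, and both molecules keep all their atoms in the product.

What differs in the old bonds is how they are drawn. C9-N4 is drawn triple on the left and stands as a ring bond on the right. N1-N2 and N1-N3 are drawn double in the azide and also stand as ring bonds on the right. The product carries no formal charges as drawn. The aryl ring and the methylsulfonyl group now stand on neighbouring ring atoms, N3 and C9.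

Both reaction energies are taken between the separate, relaxed molecules of the two sides, the reactant side's energy being taken off the product side's; geometries, harmonic frequencies and energies are all computed at B3LYP-D3(BJ)/def2-SVP in the gas phase; the class is one in which two molecules become one. The correction of this step is +3.8 kcal/mol: its reaction energy is -38.3 kcal/mol in electronic energy and -34.5 kcal/mol with zero-point energy. The correction is a change in zero-point energy, the energy that every vibration keeps even at absolute zero: one molecule made from two has more vibrations than the two had together. Taking every class together, over 30,156 computed steps in which two molecules become one, none larger than 28 non-hydrogen atoms, +4.5 kcal/mol is the median correction, and from +3.4 kcal/mol to +5.6 kcal/mol lie four in five; for a similar step of a class not counted here the rule by the count of molecules says: add 4.5 kcal/mol to its electronic reaction energy; margin 1.1 kcal/mol. That margin comes from the classes counted, most of them cycloadditions, and holds less often outside them. Within the class, over 31 counted steps, the correction has its median at +4.0 kcal/mol; +3.8 kcal/mol to +4.3 kcal/mol holds four of five; the step told here stands at the lower end of that range. The class's own rule puts the reaction energy with zero-point energy of a further step of the class at its electronic reaction energy plus 4.0 kcal/mol, margin 0.3 kcal/mol, that range's farthest reach from its median, which covers at least four in five of the counted steps; the margins told here describe the correction's spread, not the reaction energy's accuracy. This step by the count of molecules: -33.8 kcal/mol, against -34.5 kcal/mol from the calculation, a gap of 0.7 kcal/mol, inside the count's margin of 1.1 kcal/mol. The class's rule, worked likewise: -38.3 kcal/mol plus 4.0 kcal/mol gives -34.3 kcal/mol, and that lies 0.2 kcal/mol from the computed -34.5 kcal/mol, inside the class's margin of 0.3 kcal/mol; the nearer estimate is the class's.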